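`C=[C:8]([O:3]O)/[C:1](C)=[CH:6]\N`

Four reacting atoms, C1, C6, O3 and C8, form the ring at the saddle point in which the bonds of this reaction change: `C=[C:8]([O:3]O)/[C:1](C)=[CH:6]\N>>C=[C:8]=[C:1](C)[CH:6](N)[O:3]O`. A class here gathers steps in which the same bonds change; in this step a carbon-oxygen bond forms, a carbon-oxygen bond breaks, a carbon-carbon single bond becomes a double bond and a carbon-carbon double bond becomes a single bond; its fellow members are steps that start from one molecule, from two public data sets, recomputed here. The class takes in which changing bonds share an atom and leaves out all else in a structure; in size the members go up to 10 non-hydrogen atoms.

What is the starting molecule? It is an open-chain diene. Its four-carbon chain runs from a methylene end through C8 and C1 to C6, with one double bond from the methylene carbon to C8 and another from C1 to C6. C8 bears a hydroperoxy group through O3, C1 bears a methyl group, and C6 bears one hydrogen and an amino group.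

Which bonds change? C6-O3 forms, joining the oxygen of the hydroperoxy group that is attached to the chain to the carbon with the amino group. In the same step C8-O3 breaks. C1-C6 drops to a single bond, and C8-C1 rises to a double bond.

What is new in the product? It is an allene: C8 now carries two double bonds, one to the methylene carbon and one to C1, and bears no oxygen. C6 now bears the hydroperoxy group through O3, beside its hydrogen and amino group.

One level throughout, B3LYP-D3(BJ)/def2-SVP, gas phase, geometries and harmonic frequencies included; in this class one molecule passes through the saddle point; each barrier is taken from the minimum at the reactant end of the path. At absolute zero the vibrations still hold energy, the zero-point energy; its change up to the saddle point corrects the electronic barrier. This step has an electronic barrier of 61.6 kcal/mol; with zero-point energy it stands at 59.1 kcal/mol: a correction of -2.5 kcal/mol. Among 284 steps of this class the correction runs from -3.2 kcal/mol to -1.6 kcal/mol in four cases of five, with -2.5 kcal/mol as its median; the step told here lies inside that range. Taking 2.5 kcal/mol off the electronic barrier of each of these steps gave the one with zero-point energy to within 0.9 kcal/mol in at least four cases in five: the margin to keep. Checked on this step itself: 59.1 kcal/mol from the rule, 59.1 kcal/mol from the calculation, a distance of 0.0 kcal/mol, inside the margin.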